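Two aryl groups sit at the ends of the reacting atoms in the case discussed here: `N#Cc1cccc([C:4]#[N+:3][N-:7][C:9](c2ccccc2)=[O:6])c1>>N#Cc1cccc(-[c:4]2[n:3][n:7][c:9](-c3ccccc3)[o:6]2)c1`. C4 carries a phenyl ring with a cyano group meta to the point of attachment, and C9 carries an unsubstituted phenyl ring. C4 is triply bonded to N3, which bears a formal positive charge. N3 is singly bonded to N7, which bears a formal negative charge, and N7 is singly bonded to C9, which is doubly bonded to O6. The starting structure is therefore a nitrile imine with a benzoyl group on N7. Two carbon-nitrogen triple bonds are drawn in it: C4-N3 and the one of the cyano group, which holds no labelled atom and stands unchanged in the product. The chain runs from C4 through N3, N7 and C9 to O6, and its two ends are C4 and O6. The one new bond joins those ends: C4-O6 forms. No bond breaks as drawn, and the remaining changes are changes of bond order. C9-O6 drops to a single bond, N7-C9 rises to a double bond, and C4-N3 drops to a double bond. The formal charges on N3 and N7 are absent from the product. That product is an oxadiazole, a five-membered ring of two carbons, two nitrogens and one oxygen, with an aryl group on each ring carbon. Its two nitrogens are adjacent, and its oxygen stands between the two carbons. The molecular formula is the same on both sides, which makes the step an isomerisation. How high is the barrier of this ring closure?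

No structure was relaxed in a solvent: each number there rests on single points at the gas-phase geometries and is set against the gas phase; energies are electronic, at B3LYP-D3(BJ)/def2-SVP, the barrier counted from the minimum at the reactant end of the path; 0.5 kcal/mol or less counts as about the same. For this closure the calculation finds a barrier of 6.0 kcal/mol in the gas phase. With the conductor-like model, acetonitrile raises the barrier by 1.9 kcal/mol; toluene raises it by 1.0 kcal/mol. With SMD, acetonitrile raises the barrier by 2.1 kcal/mol; toluene raises it by 1.6 kcal/mol. For toluene SMD leaves the barrier 0.6 kcal/mol above the conductor-like model's, the larger of the two gaps between the models. The charges are IAO charges. As drawn, the labelled atoms are the carbon C4 bearing the cyano-substituted aryl ring, the nitrogens N3 and N7, the benzoyl carbon C9 and its oxygen O6; at them C4-O6 forms, C9-O6 drops to a single bond, N7-C9 rises to a double bond, and C4-N3 drops to a double bond. At the transition state the labelled atoms bear about as much charge, signs aside, as at the reactant end of the path. In every 100 steps computed alike whose labelled atoms bear about as much charge, signs aside, at the transition state, acetonitrile in the conductor-like model lowers the barrier in 46, raises it in 18 and leaves it about the same in 36: this step belongs to the 18 with the higher barrier; in SMD acetonitrile raises this step's barrier.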